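Start with the groups on the reacting atoms in `C[S@@:4](=[O:3])[S:8][CH2:7]C1CCCC1>>C[S:4][OH:3].C1CCC([CH:7]=[S:8])C1`.

As drawn, from left to right, this step is a syn elimination of a thiosulfinate over five centres, giving a thiocarbonyl compound and a sulfenic acid.

What sits on S4 in the thiosulfinate? You find a methyl group, the doubly bonded O3 and the sulfur S8, and the drawing gives S4 a defined configuration. S8 links S4 to C7, a methylene carbon that carries a cyclopentyl group, and H7 is one of the two hydrogens on C7. Which bonds change? H7 passes from C7 to O3: H7-C7 breaks and H7-O3 forms. S8-S4 breaks as well. C7-S8 rises to a double bond, and S4-O3 drops to a single bond. What do you get? One product is the sulfenic acid, in which S4 bears the methyl group and the hydroxyl group made of O3 and the former H7, with no configuration drawn at S4. The other is the thiocarbonyl compound, in which C7 carries S8, one hydrogen and the cyclopentyl group.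

The zero of every barrier is the reactant at its lowest located minimum; one level serves throughout, B3LYP-D3(BJ)/def2-SVP, and the energies are electronic; the structures are the gas-phase ones throughout, and a solvent model is laid on them in single-point calculations.

For this step a barrier of 17.6 kcal/mol in a conductor-like polarizable continuum model of acetonitrile stands beside one of 16.9 kcal/mol in the SMD (solvation model based on density) continuum model of acetonitrile, a shift of -0.7 kcal/mol with the change of model.

Looking at all 89 counted steps of this class, the shifts centre on a median of -0.5 kcal/mol, with eight of ten inside -0.7 kcal/mol to -0.3 kcal/mol; this step belongs to those counted and lies at the lower edge of that span.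

Turning to a further step of this class, the class's rule gives that step's barrier in the SMD model of acetonitrile as the one in the conductor-like model of acetonitrile less 0.5 kcal/mol, plus or minus 0.2 kcal/mol (so far does the span reach from its median); the margin speaks of the shift alone and leaves open whether either model is right.

With this step's own numbers the rule reads 17.6 kcal/mol less 0.5 kcal/mol, or 17.1 kcal/mol, and the calculation in the SMD model of acetonitrile has 16.9 kcal/mol; the gap, 0.2 kcal/mol, lies inside the margin; the barrier in the conductor-like model of acetonitrile, left as it is, lies 0.7 kcal/mol from the value computed in the SMD model of acetonitrile. The def2-SVP basis is too small for the bonds of oxidised sulfur. On the same geometries the more reliable ωB97M-V/def2-TZVP puts this step's gas-phase barrier 10.2 kcal/mol higher than B3LYP-D3(BJ)/def2-SVP does.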